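In the step `F[c:7]1nc[cH:9][n:2][n:8]1.C[Si](C)(C)C[C:1]#[CH:6]>>C[Si](C)(C)C[c:1]1[cH:9]cn[c:7](F)[cH:6]1.[N:2]#[N:8]`, fluorine sits on C7, one of the two ring carbons that take up a new bond, and C9, the other, carries a hydrogen. On the alkyne, C1 bears the methylene group that links it to the trimethylsilyl group, and C6 is the terminal carbon with its hydrogen. Read from the drawing, C7-C6 and C9-C1 form, C7-N8 and N2-C9 break, and N2 and N8 leave as dinitrogen. The six-membered ring of the product carries the fluorine on C7, next to the ring nitrogen. The step drawn here, read from left to right, is a Diels-Alder reaction of a triazine or pyridazine with an alkyne in which dinitrogen leaves in the same kinetic step. From the saddle point the path followed at this level leads down to the aromatic ring and dinitrogen and passes the bicyclic adduct's geometry without stopping at a minimum.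

How high is the barrier to this saddle point, and how far does that number differ from level to level on one set of structures? How far does the reaction energy differ? What does the dispersion term contribute? The saddle point and the minima on both sides were optimised at B3LYP-D3(BJ)/def2-SVP, and every other level discussed here is a single point on those geometries. Here the level is B3LYP-D3(BJ)/def2-SVP in the gas phase, energies are told in electronic energy and a barrier is measured from the separated molecules, save where something else is named. The reference for this comparison is a barrier that comes to 17.6 kcal/mol above the separated molecules, in electronic energy at B3LYP-D3(BJ)/def2-SVP in the gas phase. For the overall step the calculation finds a reaction energy that comes to -100.2 kcal/mol between the separate, relaxed molecules of the two sides, in electronic energy at B3LYP-D3(BJ)/def2-SVP in the gas phase.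

The first single point leaves out the dispersion term and keeps the basis set. It yields a barrier that comes to 27.7 kcal/mol above the separated molecules, in electronic energy at B3LYP/def2-SVP//B3LYP-D3(BJ)/def2-SVP in the gas phase. Beside that barrier stands a reaction energy that comes to -95.9 kcal/mol between the separate, relaxed molecules of the two sides, in electronic energy at B3LYP/def2-SVP//B3LYP-D3(BJ)/def2-SVP in the gas phase. At B3LYP-D3(BJ)/def2-SVP, in electronic energy, the D3(BJ) dispersion term lowers the barrier, counted from the separated molecules, by 10.1 kcal/mol.

The second single point leaves out the dispersion term as well and changes the basis set. It returns a barrier that comes to 26.7 kcal/mol above the separated molecules, in electronic energy at B3LYP/6-31G(d)//B3LYP-D3(BJ)/def2-SVP in the gas phase. Its counterpart for the whole step is a reaction energy that comes to -96.4 kcal/mol between the separate, relaxed molecules of the two sides, in electronic energy at B3LYP/6-31G(d)//B3LYP-D3(BJ)/def2-SVP in the gas phase. With B3LYP-D3(BJ)/def2-SVP as the reference, B3LYP/6-31G(d)//B3LYP-D3(BJ)/def2-SVP gives a barrier, counted from the separated molecules, that is 9.1 kcal/mol higher, in electronic energy in the gas phase.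

A different functional comes last, with the dispersion term and the basis set of the reference. It returns a barrier that comes to 14.8 kcal/mol above the separated molecules, in electronic energy at PBE0-D3(BJ)/def2-SVP//B3LYP-D3(BJ)/def2-SVP in the gas phase. Its counterpart for the whole step is a reaction energy that comes to -101.4 kcal/mol between the separate, relaxed molecules of the two sides, in electronic energy at PBE0-D3(BJ)/def2-SVP//B3LYP-D3(BJ)/def2-SVP in the gas phase. With B3LYP-D3(BJ)/def2-SVP as the reference, PBE0-D3(BJ)/def2-SVP//B3LYP-D3(BJ)/def2-SVP gives a barrier, counted from the separated molecules, that is 2.8 kcal/mol lower, in electronic energy in the gas phase.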